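What has to happen to the bonds in `N[c:3]1[c:5](N)[cH:9][nH][cH:2]1>>N[C:3]1=[C:5](N)[CH:9]2N[CH:2]12`, and how high is the barrier to it?

One bond has to be made, C2-C9, and none has to be broken outright: C3-C2 drops to a single bond, C5-C9 drops to a single bond, and C3-C5 rises to a double bond. A class means here the same pattern of bonds that form, break or change their order, between the same elements; its members are steps of two public data sets, computed anew.

Let us take the reactant, `N[c:3]1[c:5](N)[cH:9][nH][cH:2]1`, atom by atom. It is a pyrrole, a five-membered ring of four carbons and one nitrogen. Going round the ring from the nitrogen, we meet C2, C3, C5 and C9, and then the nitrogen again. C2 and C9 are the two carbons bonded to the ring nitrogen, and each bears one hydrogen. C3 and C5 are the two carbons between them, and each bears an amino group. The ring nitrogen bears a hydrogen of its own. Drawn with alternating bonds, the ring has its double bonds at C3-C2 and C5-C9 and a single bond at C3-C5. C2 and C9 are linked through the ring nitrogen on one side and through C3 and C5 on the other, and they share no bond in the reactant. The step has one reactant and one product, and the atoms are the same on both sides.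

The product, `N[C:3]1=[C:5](N)[CH:9]2N[CH:2]12`, is a bicycle: a three-membered ring of C2, C9 and the nitrogen shares the new bond C2-C9 with a four-membered ring of C2, C3, C5 and C9. C3 and C5 carry the double bond and keep their amino groups, while C2 and C9 each bear a hydrogen, the nitrogen and two carbons.

Counted from the minimum at the reactant end of the path: electronic energies, gas phase, geometries from B3LYP-D3(BJ)/def2-SVP throughout. This step's barrier reads 98.2 kcal/mol at M06-2X/def2-TZVP and 96.3 kcal/mol at ωB97M-V/def2-TZVP, a move by -1.9 kcal/mol. Eight of ten of the 60 steps of its class computed alike show a move between -1.9 kcal/mol and -0.7 kcal/mol, with a median of -1.2 kcal/mol: this step lies at the lower edge of that span. Add the class's median to a barrier at M06-2X/def2-TZVP: in eight of ten or more of these steps the sum lay within 0.7 kcal/mol of the barrier at ωB97M-V/def2-TZVP; on a next step of the class allow for as much. For this step the sum is 97.0 kcal/mol and the barrier at ωB97M-V/def2-TZVP 96.3 kcal/mol: 0.7 kcal/mol apart, within the allowance; with nothing added the two barriers lie 1.9 kcal/mol apart; this step is one of the 60 steps counted.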